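What has to happen to the bonds when this bromoketene meets this aldehyde, and how high is the barrier on the way?

In `O=[C:3]=[CH:7]Br.Clc1ccccc1[CH:5]=[O:4]>>O=[C:3]1[C@H:7](Br)[C@H:5](c2ccccc2Cl)[O:4]1`, two bonds have to be made: C7-C5 forms and C3-O4 forms. Nothing breaks outright: C7-C3 drops to a single bond and C5-O4 drops to a single bond. Take the two partners in turn. In `O=[C:3]=[CH:7]Br`, C3 stands between the terminal oxygen and C7, with a double bond to each, and C7 carries one bromine and one hydrogen. In `[O:4]=[CH:5]c1ccccc1Cl`, C5 has a double bond to O4, carries one hydrogen and is joined to a benzene ring, and that ring has a chlorine on the carbon next to the one bearing C5.

Now follow the atoms forward. C7 gains C5 as a neighbour, and C3 gains O4. Count the neighbours of each atom: C7 goes from three to four, C5 goes from three to four, C3 goes from two to three, and O4 goes from one to two. Walk round the product: C3 is joined to C7, C7 to C5, C5 to O4, and O4 back to C3, so a ring of four atoms closes. Every bond of that ring is one of the four named at the start. C3 keeps its double bond to the oxygen outside the ring, and the product `O=[C:3]1[O:4][C@@H:5](c2ccccc2Cl)[C@H:7]1Br` is a four-membered lactone. The bromine stays on C7, the chlorophenyl group stays on C5, and each of these two carbons now carries four different substituents, with the arrangement at each fixed in the drawing. The whole change is one step, with one saddle point between the paired molecules and the product.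

No structure was relaxed in a solvent: each number there rests on single points at the gas-phase geometries and is set against the gas phase; energies are electronic, at B3LYP-D3(BJ)/def2-SVP, the barrier counted from the complex of the two partners; 0.5 kcal/mol or less counts as about the same. For this step the calculation finds a barrier of 19.6 kcal/mol in the gas phase. With the conductor-like model, acetonitrile lowers the barrier by 0.5 kcal/mol; toluene lowers it by 0.2 kcal/mol: both count as about the same as in the gas phase. With SMD, acetonitrile lowers the barrier by 1.3 kcal/mol; toluene lowers it by 0.8 kcal/mol. For acetonitrile SMD leaves the barrier 0.8 kcal/mol below the conductor-like model's, the larger of the two gaps between the models. Charges are IAO charges. The labelled atoms are C3, the central carbon of the ketene; C7, the ketene carbon bearing bromine; C5, the aldehyde carbon; and O4, the aldehyde oxygen; at them C7-C5 and C3-O4 form, and C7-C3 and C5-O4 each drop to a single bond. The labelled atoms bear about as much charge, whatever its sign, at the transition state as at the reactant end of the path. In every 100 steps computed alike whose labelled atoms bear about as much charge, signs aside, at the transition state, acetonitrile in the conductor-like model lowers the barrier in 47, raises it in 18 and leaves it about the same in 35: this step belongs to the 35 with about the same barrier; in SMD acetonitrile lowers this step's barrier.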